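`COC(=O)[C:6]#[N+:7][N-:3]C.C1COC([C:8]#[N:2])O1`

The ring in which the bonds change has five atoms, C6, N7 and N3 of one molecule and C8 and N2 of the other, in the reaction `COC(=O)[C:6]#[N+:7][N-:3]C.C1COC([C:8]#[N:2])O1>>COC(=O)[c:6]1[n:7][n:3](C)[c:8](C2OCCO2)[n:2]1`. As drawn, from left to right, this step is a 1,3-dipolar cycloaddition of a nitrile imine to a nitrile. C6 carries the ester group, N3 carries the methyl group, and C8 carries a ring with two oxygen atoms. Two bonds form, C6-N2 and N3-C8. C6-N7 and N2-C8 are both drawn as triple bonds in the starting molecules. The product holds a new ring of three nitrogen atoms and two carbon atoms.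

How high does the saddle point stand above the two separate molecules? And how much does that height depend on the kind of energy quoted and on the method behind it?

Unless something else is named, an energy here is an electronic energy at ωB97M-V/def2-TZVP on geometries from B3LYP-D3(BJ)/def2-SVP in the gas phase, and a barrier is counted from the separated molecules. For this saddle point the calculation finds a barrier in electronic energy above the separated molecules at ωB97M-V/def2-TZVP//B3LYP-D3(BJ)/def2-SVP in the gas phase that comes to 7.3 kcal/mol.

That is the bare electronic figure, and other kinds of energy can be quoted for the same structure. With zero-point energy counted, the saddle point has a barrier in electronic energy with zero-point energy above the separated molecules at ωB97M-V/def2-TZVP//B3LYP-D3(BJ)/def2-SVP in the gas phase that comes to 8.0 kcal/mol. Enthalpy comes next, with a barrier in enthalpy above the separated molecules at ωB97M-V/def2-TZVP//B3LYP-D3(BJ)/def2-SVP in the gas phase that comes to 7.8 kcal/mol. The free energy of activation is the difference in free energy between the transition state and the starting molecules, the quantity that enters the rate of a reaction. Here the step shows a barrier in free energy (harmonic, 1 atm) above the separated molecules at ωB97M-V/def2-TZVP//B3LYP-D3(BJ)/def2-SVP in the gas phase that comes to 20.5 kcal/mol. With the low modes handled another way, the figure becomes a barrier in free energy (low modes after Grimme, 1 atm) above the separated molecules at ωB97M-V/def2-TZVP//B3LYP-D3(BJ)/def2-SVP in the gas phase that comes to 21.6 kcal/mol. The standard state is the last choice of this kind. In the harmonic treatment, the step then has a barrier in free energy (harmonic, 1 M) above the separated molecules at ωB97M-V/def2-TZVP//B3LYP-D3(BJ)/def2-SVP in the gas phase that comes to 18.6 kcal/mol. In the low-mode treatment, the same standard state brings a barrier in free energy (low modes after Grimme, 1 M) above the separated molecules at ωB97M-V/def2-TZVP//B3LYP-D3(BJ)/def2-SVP in the gas phase that comes to 19.7 kcal/mol.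

Now the method of calculation comes into question: how far does the number move from one method to another? Keeping the structures of the saddle point and of the minima on both sides as B3LYP-D3(BJ)/def2-SVP gave them, the barrier in electronic energy above the separated molecules in the gas phase is 2.5 kcal/mol at B3LYP-D3(BJ)/def2-SVP, 7.7 kcal/mol at M06-2X/6-311+G(d,p), 5.7 kcal/mol at PBE0-D3(BJ)/def2-TZVP, 9.8 kcal/mol at ωB97X-D/def2-TZVP and 7.3 kcal/mol at ωB97M-V/def2-TZVP. Each method can also be set against the one that made the geometries. First, going from B3LYP-D3(BJ)/def2-SVP to M06-2X/6-311+G(d,p)//B3LYP-D3(BJ)/def2-SVP, in electronic energy in the gas phase, raises the barrier, counted from the separated molecules, by 5.2 kcal/mol. Next, going from B3LYP-D3(BJ)/def2-SVP to PBE0-D3(BJ)/def2-TZVP//B3LYP-D3(BJ)/def2-SVP, in electronic energy in the gas phase, raises the barrier, counted from the separated molecules, by 3.2 kcal/mol. Last, going from B3LYP-D3(BJ)/def2-SVP to ωB97X-D/def2-TZVP//B3LYP-D3(BJ)/def2-SVP, in electronic energy in the gas phase, raises the barrier, counted from the separated molecules, by 7.3 kcal/mol.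

The step ends with a -76.0 kcal/mol reaction energy in electronic energy between the minima at the two ends of the path at B3LYP-D3(BJ)/def2-SVP in the gas phase. The step has a -81.0 kcal/mol reaction energy in electronic energy between the minima at the two ends of the path at ωB97M-V/def2-TZVP//B3LYP-D3(BJ)/def2-SVP in the gas phase.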